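`[H]/N=[C:6](/[CH2:1]O)[CH2:7][C:2](=O)CN`

Four carbon atoms make up the ring in which everything happens at the saddle point: C1, C2, C7 and C6. It helps to place them in the starting material `[H]/N=[C:6](/[CH2:1]O)[CH2:7][C:2](=O)CN`. C6 is the imine carbon. It carries the hydroxymethyl carbon C1 on one side and the methylene C7 on the other, and C7 is joined to the ketone carbon C2, which also bears the aminomethyl group.

The products are `NC[C:2](=O)[CH2:1]O` and `[CH2:7]=[C:6]=N`. To get there, C1-C6 breaks and C7-C2 breaks, while C1-C2 forms. In effect the hydroxymethyl group is handed from the imine carbon to the ketone carbon, and the two atoms in between leave as a small cumulated fragment in which C7-C6, drawn single in the reactant, rises to a double bond. Two carbon-carbon bonds are given up and one is made, all within one step.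

How high is the barrier for such an exchange, and how much does the answer depend on the level chosen to evaluate it? What does the step cost overall?

A word on conventions: energies are given in electronic energy at B3LYP-D3(BJ)/def2-SVP in the gas phase, unless something else is named, and a barrier is counted from the minimum at the reactant end of the path. The saddle point and the minima on both sides were optimised at B3LYP-D3(BJ)/def2-SVP, and each other level is a single point on those structures.

For the step as a whole, the geometry's own level yields a reaction energy in electronic energy between the minima at the two ends of the path at B3LYP-D3(BJ)/def2-SVP in the gas phase that comes to 23.0 kcal/mol. For the climb to the saddle point, the barrier in electronic energy above the minimum at the reactant end of the path in the gas phase, always with the saddle point and the minima on both sides as optimised at B3LYP-D3(BJ)/def2-SVP, comes to 88.8 kcal/mol at B3LYP-D3(BJ)/def2-SVP, 90.7 kcal/mol at M06-2X/def2-TZVP and 92.0 kcal/mol at ωB97M-V/def2-TZVP.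

Now the other levels, one at a time. With the first of them, going from B3LYP-D3(BJ)/def2-SVP to M06-2X/def2-TZVP//B3LYP-D3(BJ)/def2-SVP, in electronic energy in the gas phase, raises the barrier, counted from the minimum at the reactant end of the path, by 2.0 kcal/mol. For the overall step it returns a reaction energy in electronic energy between the minima at the two ends of the path at M06-2X/def2-TZVP//B3LYP-D3(BJ)/def2-SVP in the gas phase that comes to 23.0 kcal/mol.

With the remaining level, going from B3LYP-D3(BJ)/def2-SVP to ωB97M-V/def2-TZVP//B3LYP-D3(BJ)/def2-SVP, in electronic energy in the gas phase, raises the barrier, counted from the minimum at the reactant end of the path, by 3.2 kcal/mol. Its value for the overall step is a reaction energy in electronic energy between the minima at the two ends of the path at ωB97M-V/def2-TZVP//B3LYP-D3(BJ)/def2-SVP in the gas phase that comes to 24.2 kcal/mol.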